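`FC(F)[CH2:6][OH:4].FC(F)[C:2](c1ccco1)=[O:9]`

The question is how high the barrier of this step stands and what that number means in each kind of energy.

As drawn, C6 bears a difluoromethyl group, the hydroxyl group O4-H4 and the hydrogen H6, and C2 bears a second difluoromethyl group, a furan ring and the carbonyl oxygen O9: `FC(F)[CH2:6][OH:4].FC(F)[C:2](c1ccco1)=[O:9]>>FC(F)[CH:6]=[O:4].FC(F)[C@@H:2](c1ccco1)[OH:9]`. The bonds H6-C6 and O4-H4 break, and the bonds H6-C2 and H4-O9 form. C6-O4 rises to a double bond and C2-O9 drops to a single bond. As drawn, from left to right, this step is an uncatalysed transfer of two hydrogens from an alcohol to a carbonyl group.

The forecaster reasoned that with no metal or acid to polarise the carbonyl group, two strong bonds would have to stretch at once. It expected the difluoromethyl group on C6 to make the departing hydrogen less available and to raise the barrier. It expected the difluoromethyl group on C2 to make the ketone more electrophilic and to pull the barrier down. The furan ring should slightly resist pyramidalisation at C2. The forecaster concluded that these effects would leave a barrier beyond thermal reach.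

The forecaster assumed a ketone to be intrinsically more stable than an aldehyde. It expected the furan ring to stabilise the carbonyl group more than the resulting alcohol. The fluorines should destabilise the new aldehyde. The secondary alcohol should gain a little from branching, but the forecaster judged that gain too small to compensate. The step should therefore be uphill.

For the numbers that follow, unless something else is named, barriers are counted from the separated molecules and given in electronic energy, in the gas phase, at ωB97M-V/def2-TZVP//B3LYP-D3(BJ)/def2-SVP. The calculation finds a barrier that comes to 34.8 kcal/mol in electronic energy above the separated molecules at ωB97M-V/def2-TZVP//B3LYP-D3(BJ)/def2-SVP in the gas phase. On the height of the saddle point, the blind forecast of 42.0 kcal/mol for the barrier in electronic energy above the separated molecules at ωB97M-V/def2-TZVP//B3LYP-D3(BJ)/def2-SVP in the gas phase proved 7.2 kcal/mol too high.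

The first correction leads to a barrier that comes to 31.3 kcal/mol in electronic energy with zero-point energy above the separated molecules at ωB97M-V/def2-TZVP//B3LYP-D3(BJ)/def2-SVP in the gas phase. The next kind of energy gives a barrier that comes to 30.8 kcal/mol in enthalpy above the separated molecules at ωB97M-V/def2-TZVP//B3LYP-D3(BJ)/def2-SVP in the gas phase. Moving on to free energy, the step has a barrier that comes to 44.0 kcal/mol in free energy (harmonic, 1 atm) above the separated molecules at ωB97M-V/def2-TZVP//B3LYP-D3(BJ)/def2-SVP in the gas phase. A change in the treatment of the low modes gives a barrier that comes to 45.1 kcal/mol in free energy (low modes after Grimme, 1 atm) above the separated molecules at ωB97M-V/def2-TZVP//B3LYP-D3(BJ)/def2-SVP in the gas phase.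

The standard state of a free energy for a dissolved species is the reference concentration at which that species is counted. On that footing the harmonic treatment gives a barrier that comes to 42.1 kcal/mol in free energy (harmonic, 1 M) above the separated molecules at ωB97M-V/def2-TZVP//B3LYP-D3(BJ)/def2-SVP in the gas phase. The low-mode treatment on the same footing gives a barrier that comes to 43.2 kcal/mol in free energy (low modes after Grimme, 1 M) above the separated molecules at ωB97M-V/def2-TZVP//B3LYP-D3(BJ)/def2-SVP in the gas phase.

What remains is where the step leads. The step ends with a reaction energy of 7.3 kcal/mol in electronic energy between the separate, relaxed molecules of the two sides at ωB97M-V/def2-TZVP//B3LYP-D3(BJ)/def2-SVP in the gas phase. The path shows a reaction energy of 8.5 kcal/mol in electronic energy between the minima at the two ends of the path at ωB97M-V/def2-TZVP//B3LYP-D3(BJ)/def2-SVP in the gas phase. The path also shows a reaction energy of 11.1 kcal/mol in electronic energy between the minima at the two ends of the path at B3LYP-D3(BJ)/def2-SVP in the gas phase. The blind forecast of 6.0 kcal/mol for the reaction energy in electronic energy between the separate, relaxed molecules of the two sides at ωB97M-V/def2-TZVP//B3LYP-D3(BJ)/def2-SVP in the gas phase proved 1.3 kcal/mol too low, which counts as a hit.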